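Take this step and read the groups on and next to its reacting atoms: `C/[CH:6]=[C:7](\O)[CH:8](O)[NH2:3]>>C[CH:6]1[C:7](O)([NH2:3])[CH:8]1O`. The bonds that change in this step: a carbon-carbon bond forms, a carbon-nitrogen bond forms, a carbon-nitrogen bond breaks and a carbon-carbon double bond becomes a single bond; the members of its class, steps that start from one molecule, drawn from two public data sets and recomputed here, share this pattern. The class takes in which changing bonds share an atom and leaves out all else in a structure; in size the members go up to 10 non-hydrogen atoms.

What do you see on the left? You see an open-chain enol. C6 and C7 share the double bond, C6 carries a methyl group and one hydrogen, and C7 carries a hydroxyl group. Next to C7 stands C8, which bears one hydrogen, a hydroxyl group and the amino group through N3. You can therefore count two oxygens and one nitrogen on this short chain, with C8 holding one oxygen and the nitrogen on the same carbon.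

Where does the amino group go? C8-N3 breaks, and C7-N3 is the new bond, which moves the nitrogen onto the neighbouring carbon. And what does C8 bond to in its place? It bonds to C6: C8-C6 forms and joins the two ends of the three-carbon chain. C7-C6 drops to a single bond.

What is new in the product? You now have a cyclopropane ring of C6, C7 and C8. C7 bears the hydroxyl group and the amino group, C8 bears a hydroxyl group and one hydrogen, and C6 bears the methyl group and one hydrogen.

Both barriers are electronic energies in the gas phase, counted from the minimum at the reactant end of the path, on geometries from B3LYP-D3(BJ)/def2-SVP. From B3LYP-D3(BJ)/def2-SVP to ωB97M-V/def2-TZVP this step's barrier goes from 76.2 kcal/mol to 79.5 kcal/mol: by +3.3 kcal/mol. In its class, 182 steps computed alike, the same change comes to -1.7 kcal/mol in the median and to between -3.8 kcal/mol and +2.4 kcal/mol in eight of ten: this step lies over the upper end of that span. A median move of -1.7 kcal/mol is less than the scatter around it: the allowance counts for more than the median; what carries over to a next step computed alike is the barrier at B3LYP-D3(BJ)/def2-SVP plus the class's median, with an allowance of 4.1 kcal/mol, as an estimate of the barrier at ωB97M-V/def2-TZVP: the sum lay that near in eight of ten or more of the steps counted. Left as it stands, this step's 76.2 kcal/mol at B3LYP-D3(BJ)/def2-SVP lies 3.3 kcal/mol from its barrier at ωB97M-V/def2-TZVP; with the median added the sum reads 74.5 kcal/mol and misses by 5.0 kcal/mol: outside the allowance; on this step the median added makes the miss larger, not smaller. This step belongs to the 182 steps counted.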